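Start with what the drawings show. One reactant is `[O:8]=[C:3](O)O` in both members; its carbonyl carbon is C3, its carbonyl oxygen is O8, and C3 also carries two hydroxyl groups. The other reactant is a vinyl amine, `C=[CH:1][NH2:9]` in the hydrogen member and `C=[CH:1][NH:9]C` in the methyl member. N9 is bonded to the vinyl carbon C1. The group that varies sits directly on N9, an atom that takes part in two of the changing bonds.

Set reactant and product side by side, as in `O[C:3](O)=[O:8].C=[CH:1][NH2:9]>>C=[CH:1][O:8][C:3](O)(O)[NH2:9]`. C3-N9 forms, O8-C1 forms, and N9-C1 breaks. The vinyl group stands on nitrogen in the reactant and on oxygen in the product, and the four reacting atoms make a ring of four at the saddle point. The products are `C=COC(N)(O)O` and `C=COC(O)(O)NC`.

What would one expect from a methyl group on N9? The forecaster reasoned that N9 would build up positive charge as it attacks C3 and lets go of C1. It reasoned that a methyl group should support that charge, and that both the attack and the release of the vinyl carbon should be helped. The forecaster thought that the methyl would also need room near the two hydroxyl groups and the vinyl group, but it judged that cost to be small. The forecaster concluded that the methyl member should have the lower barrier, by a small margin.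

Now the energies, and the convention comes with them: barriers are counted from the separate reactants, each as the data set optimised it on its own; unless something else is named they are given in electronic energy, in the gas phase, at B3LYP-D3/TZVP. The energies are the RGD1 data set's own, at B3LYP-D3/TZVP; the set assigned each saddle point to its reaction with a trained classifier and reports no path followed from any of them at a DFT level; bond orders and charges are ours, at B3LYP-D3(BJ)/def2-SVP on the data set's geometries. On the two barriers: the blind forecast that the methyl member would have the lower barrier holds: the barrier in electronic energy at B3LYP-D3/TZVP in the gas phase (above the separate reactants, each as the data set optimised it on its own) for the hydrogen member, 55.7 kcal/mol, is higher than that for the methyl member, 52.8 kcal/mol. The calculation gives the difference directly: the barrier in electronic energy at B3LYP-D3/TZVP in the gas phase (above the separate reactants, each as the data set optimised it on its own) of the methyl member lies 2.9 kcal/mol below that of the hydrogen member. On the size of that gap: the blind forecast of 1.5 kcal/mol for the gap by which the methyl member would lie below the other, both barriers taken in electronic energy at B3LYP-D3/TZVP in the gas phase (above the separate reactants, each as the data set optimised it on its own), came out 1.4 kcal/mol too small, which counts as a hit.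

Next, the two saddle points. A word on the measures used: bond orders are Wiberg bond orders in the IAO basis and charges are IAO charges, at B3LYP-D3(BJ)/def2-SVP on the data set's geometries. The methyl group stands on N9. The bond to ask about at this point is the new one from N9 to C3: the share of its change in bond order that C3-N9 has made at the transition state of the hydrogen member, 84%, and the share of its change in bond order that N9-C3 has made at the transition state of the methyl member, 85%, are about the same. Then the bond that N9 gives up: the share of its change in bond order that N9-C1 has made at the transition state of the hydrogen member, 46%, and that at the transition state of the methyl member, 50%, are about the same. For the new bond from oxygen to the vinyl carbon, the share of its change in bond order that O8-C1 has made at the transition state of the hydrogen member, 53%, and the share of its change in bond order that C1-O8 has made at the transition state of the methyl member, 54%, are about the same. Within the hydrogen member, at the transition state of the hydrogen member, O8-C1 is less advanced than C3-N9, and at the transition state of the hydrogen member, N9-C1 is less advanced than C3-N9. Within the methyl member, at the transition state of the methyl member, N9-C3 is further along than C1-O8, and at the transition state of the methyl member, C1-O8 and N9-C1 are about equally far along. On position, the transition state is late in both members.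

The charges on the four ring atoms come next. For the carbonyl carbon, the charge on C3 at the transition state of the hydrogen member, 0.65 e, and that at the transition state of the methyl member, 0.64 e, are about the same. For the oxygen, the charge on O8 at the transition state of the hydrogen member, -0.54 e, and that at the transition state of the methyl member, -0.53 e, are about the same, and for the vinyl carbon, the charge on C1 at the transition state of the hydrogen member, 0.11 e, and that at the transition state of the methyl member, 0.11 e, are about the same. On the nitrogen that bears the varied group, the charge on N9 at the transition state of the hydrogen member, -0.34 e, is more negative than that at the transition state of the methyl member, -0.19 e.

That leaves the two product sides: the reaction energy in electronic energy at B3LYP-D3/TZVP in the gas phase (between the molecules of the two sides, each as the data set optimised it on its own) for the hydrogen member, 2.0 kcal/mol, is lower than that for the methyl member, 3.7 kcal/mol.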